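How do I read this step from its structures, and what can be said about its barrier? Start with the groups on and next to the reacting atoms in the step as drawn: `COC(=O)CC1(CC(=O)OC)C[C:6](=[O+:3][O-:7])C1>>COC(=O)CC1(CC(=O)OC)C[C:6]2(C1)[O:3][O:7]2`. The step drawn here, read from left to right, is a closure of a carbonyl oxide to a dioxirane.

The reactant is built on a four-membered carbon ring. C6 is one corner of that ring, and it carries no hydrogen: its two ring neighbours are methylene groups, and its third partner is O3, joined by a double bond. O3 bears a formal positive charge and is singly bonded to O7, a terminal oxygen with a formal negative charge. The ring corner opposite C6 is a quaternary carbon with two identical arms, each a methylene group ending in a methyl ester. These arms stand two ring bonds away from C6.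

Now follow the terminal oxygen. O7 attaches to C6, the one carbon of the drawing that is bonded to O3. One new bond forms, C6-O7, and C6-O3 drops to a single bond.

The product is a dioxirane: its new three-membered ring holds one carbon and two oxygens, and that carbon is shared with the four-membered ring as a spiro centre. C6 now bears two oxygens and two methylene groups, while O3 and O7 carry no formal charge.

Counted from the reactant at its lowest located minimum: electronic energies, gas phase, geometries from B3LYP-D3(BJ)/def2-SVP throughout. This step's barrier reads 19.7 kcal/mol at M06-2X/def2-TZVP and 17.1 kcal/mol at ωB97M-V/def2-TZVP, a move by -2.6 kcal/mol. In its class, 32 steps computed alike, the same change comes to -2.5 kcal/mol in the median and to between -2.8 kcal/mol and -2.3 kcal/mol in eight of ten: this step lies inside that span. The class's median added to the barrier at M06-2X/def2-TZVP estimates the barrier at ωB97M-V/def2-TZVP for a next step computed alike, 0.3 kcal/mol being the allowance: in the class itself that held for eight of ten or more of the steps. By themselves this step's two barriers differ by 2.6 kcal/mol; the sum comes to 17.2 kcal/mol with the median, 0.1 kcal/mol away: within the allowance. This step does not belong to the 32 steps counted.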